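A: The bonds to make in `Br/[CH:9]=[CH:4]/[CH:2]=[CH:3]/CCC[CH:7]=[CH2:8]>>Br[C@@H:9]1[CH2:8][C@H:7]2CCC[C@@H:3]2[CH:2]=[CH:4]1` are C3-C7 and C9-C8.

B: And the bonds that are already there?

A: C3-C2 drops to a single bond. C4-C9 drops to a single bond. C7-C8 drops to a single bond. C2-C4 rises to a double bond.

B: And the bromine stays on C9?

A: Yes. C3 and C7 are already linked by a chain of three methylene carbons, so closing C3-C7 makes a five-membered ring. Closing C9-C8 completes a six-membered ring of C9, C8, C7, C3, C2 and C4, and the two rings share C3-C7.

B: What class of step is this?

A: As drawn, from left to right, this step is an intramolecular Diels-Alder reaction.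

B: Where were the structures found?

A: The saddle point and the minima on both sides were optimised at B3LYP-D3(BJ)/def2-SVP, and the ring fusion at that saddle point is trans. Every other level here is a single point on those geometries.

B: Then the open questions concern those levels. What does B3LYP-D3(BJ)/def2-TZVP do to the barrier? What does ωB97X-D/def2-TZVP do to it? And how high is the barrier at each one?

A: For the energies, unless the sentence names something else, read every energy as electronic energy at B3LYP-D3(BJ)/def2-SVP in the gas phase and every barrier as measured from the reactant at its lowest located minimum.

B: Take the same functional with the other basis set.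

A: Going from B3LYP-D3(BJ)/def2-SVP to B3LYP-D3(BJ)/def2-TZVP//B3LYP-D3(BJ)/def2-SVP, in electronic energy in the gas phase, raises the barrier, counted from the reactant at its lowest located minimum, by 2.7 kcal/mol.

B: And the remaining level?

A: Going from B3LYP-D3(BJ)/def2-SVP to ωB97X-D/def2-TZVP//B3LYP-D3(BJ)/def2-SVP, in electronic energy in the gas phase, raises the barrier, counted from the reactant at its lowest located minimum, by 6.4 kcal/mol.

B: Those are the shifts. How high is the barrier itself?

A: Keeping the structures of the saddle point and of the minima on both sides as B3LYP-D3(BJ)/def2-SVP gave them, the barrier in electronic energy above the reactant at its lowest located minimum in the gas phase is 23.0 kcal/mol at B3LYP-D3(BJ)/def2-SVP, 25.7 kcal/mol at B3LYP-D3(BJ)/def2-TZVP and 29.4 kcal/mol at ωB97X-D/def2-TZVP.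

B: Now the reaction energy, from the open chain to the two fused rings.

A: The calculation gives a reaction energy of -35.1 kcal/mol in electronic energy between the reactant and the product, each at its lowest located minimum at B3LYP-D3(BJ)/def2-SVP in the gas phase. Next comes a reaction energy of -29.5 kcal/mol in electronic energy between the reactant and the product, each at its lowest located minimum at B3LYP-D3(BJ)/def2-TZVP//B3LYP-D3(BJ)/def2-SVP in the gas phase. The remaining level has a reaction energy of -36.4 kcal/mol in electronic energy between the reactant and the product, each at its lowest located minimum at ωB97X-D/def2-TZVP//B3LYP-D3(BJ)/def2-SVP in the gas phase.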